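`[CH2:3]=[N+:7]=[N-:4].CC(C)(C)[C:2]1=[CH:5]CCC1>>CC(C)(C)[C@:2]12CCC[C@H:5]1[N:4]=[N:7][CH2:3]2`

`[CH2:3]=[N+:7]=[N-:4].C1C[CH:5]=[C:2](C2OCCO2)C1>>C1C[C@@H:5]2[N:4]=[N:7][CH2:3][C@:2]2(C2OCCO2)C1`

Read from left to right, both reactions drawn here are of one class: each is a 1,3-dipolar cycloaddition of a diazo compound to an alkene.

Both the tert-butyl member and the 1,3-dioxolan-2-yl member start from the same reagent, diazomethane, with its methylene carbon C3 joined to the central nitrogen N7, which carries the plus charge, and the end nitrogen N4, which carries the minus charge, beyond it. Both also use a cyclopentene ring, whose double bond runs between C2 and C5. C5 carries one hydrogen and C2 carries none. In both reactions two bonds form: C3-C2 and N4-C5. C2-C5 drops to a single bond, and C3-N7 drops to a single bond. Nothing leaves either molecule, so each product holds all the atoms of its two partners. The one change sits on C2, an atom that gains a bond. In the tert-butyl member, C2 bears a tert-butyl group, a carbon with three methyl groups. In the 1,3-dioxolan-2-yl member, C2 bears a five-membered ring with two oxygens, attached through the carbon between those oxygens. Each product is a fused bicycle: the original carbon ring shares C2-C5 with a new five-membered ring of C2, C3, N7, N4 and C5, with a nitrogen-nitrogen double bond between N4 and N7. C2 ends as a carbon with four carbon neighbours.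

The level B3LYP-D3(BJ)/def2-SVP and the gas phase apply to every barrier here; two barriers that lie 1.0 kcal/mol or less apart count as too close to call; both members' barriers are counted from the separated molecules; both kinds of energy are computed on one set of geometries, optimised at B3LYP-D3(BJ)/def2-SVP, with the harmonic frequencies from there; the free energies are for 298.15 K, each molecule taken as an ideal gas at 1 atm; at the saddle point the two molecules move as one: of two molecules' translation and rotation only one molecule's is left, and the free energy counts that loss where the electronic energy does not.

In electronic energy, the tert-butyl member has a barrier of 15.4 kcal/mol and the 1,3-dioxolan-2-yl member one of 11.1 kcal/mol: the 1,3-dioxolan-2-yl member has the lower barrier, by 4.3 kcal/mol.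

For the tert-butyl member the barrier in free energy is 29.7 kcal/mol, for the 1,3-dioxolan-2-yl member it is 25.5 kcal/mol; between the two lies a gap of 4.2 kcal/mol, the 1,3-dioxolan-2-yl member being the lower.

From electronic energy to free energy the tert-butyl member's barrier moves by +14.3 kcal/mol and the 1,3-dioxolan-2-yl member's by +14.4 kcal/mol; taken as the 1,3-dioxolan-2-yl member's barrier less the tert-butyl member's, the gap is -4.3 kcal/mol in electronic energy and -4.2 kcal/mol in free energy, a move of 0.1 kcal/mol.

Over 124 counted pairs, made of 143 reactions of this class, a single barrier moves by a median of 13.7 kcal/mol, the gap of a pair by a median of 0.5 kcal/mol, signs left aside; eight of ten gaps stay within 1.0 kcal/mol; 103 of the pairs have a gap that is called in electronic energy: in free energy the order is kept in 100 of these, turned round in none and too close to call in 3; this pair is among those counted.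

As for a further pair of this class, take the gap in electronic energy as the estimate of the gap in free energy, usually to within 1.0 kcal/mol; against a gap's 0.5 kcal/mol, a barrier's own median move is 13.7 kcal/mol: twice as much or more; what is counted is what the change of the kind of energy does to a pair's gap, not the error of the harmonic treatment.

Worked on this pair: a move of 0.1 kcal/mol, within the allowance of 1.0 kcal/mol; the pair's order holds: the 1,3-dioxolan-2-yl member has the lower barrier in electronic energy and in free energy.

How often such an estimate holds was counted on some computed cases of the class; for further cases it may hold less often.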